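Start with what the drawing gives you: `C[N+:7](=[CH2:3])[CH2-:9].COC(=O)C[C:1](C)=[CH2:6]>>COC(=O)C[C@:1]1(C)[CH2:9][N:7](C)[CH2:3][CH2:6]1`. The alkene carbon C1 carries a methyl group and a (methoxycarbonyl)methyl group, while its partner C6 is a bare methylene end. The dipole `C[N+:7](=[CH2:3])[CH2-:9]` has C3 and C9 as its ends, and N7 stands between them with a methyl group of its own. Which bonds must change? Two bonds form, C3-C6 and C9-C1. C6-C1 drops to a single bond, and so does C3-N7. The product `COC(=O)C[C@@]1(C)CCN(C)C1` is a ring of five atoms.

Now the second alkene, `CCC[C:1](C)=[CH2:6]`. What has been changed? Only the group on C1, an atom that gains a bond: propyl replaces (methoxycarbonyl)methyl. The ester function stands one methylene away from that atom.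

What should that change do? The forecaster reasoned that the ylide would be strongly nucleophilic. It thought that donation from the ylide into the alkene would govern the reaction. It reasoned that the ester would draw electron density along the spacer and slightly lower the acceptor orbital of the alkene. The forecaster thought the propyl chain would do nothing useful in that respect. It also expected the carbonyl oxygen to sit close to the cationic nitrogen. That contact should give an electrostatic stabilisation that the propyl group could not offer. The forecaster judged that the spacer would keep each effect weak. It expected the ester-bearing member to have the lower barrier, and it also guessed the size of the gap.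

Here the level is ωB97M-V/def2-TZVP//B3LYP-D3(BJ)/def2-SVP in the gas phase, energies are told in electronic energy and a barrier is measured from the separated molecules, save where something else is named. The blind forecast that the (methoxycarbonyl)methyl member would have the lower barrier holds: the barrier in electronic energy above the separated molecules at ωB97M-V/def2-TZVP//B3LYP-D3(BJ)/def2-SVP in the gas phase for the propyl member, 2.4 kcal/mol, is higher than that for the (methoxycarbonyl)methyl member, 0.8 kcal/mol. As for the size of the gap, the blind forecast of 1.5 kcal/mol for the gap by which the (methoxycarbonyl)methyl member would lie below the other, both barriers taken in electronic energy above the separated molecules at ωB97M-V/def2-TZVP//B3LYP-D3(BJ)/def2-SVP in the gas phase, came out 0.1 kcal/mol too small, which counts as a hit. Side by side, the barrier in electronic energy above the separated molecules at ωB97M-V/def2-TZVP//B3LYP-D3(BJ)/def2-SVP in the gas phase of the propyl member lies 1.6 kcal/mol above that of the (methoxycarbonyl)methyl member.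

Now go to the transition states. C9-C1 is the new bond at the carbon bearing the changed group, and C3-C6 is the new bond at the methylene end. The charges are IAO charges and the bond orders are of Wiberg's kind, in the IAO basis, at B3LYP-D3(BJ)/def2-SVP. How long are these two bonds? C3-C6 at the transition state of the (methoxycarbonyl)methyl member, 2.50 Å, and C9-C1, 2.51 Å, are about the same, and C3-C6 at the transition state of the propyl member, 2.49 Å, and C9-C1, 2.49 Å, are about the same. How far has each one come? C3-C6 and C9-C1 are about equally far along at the transition state of the (methoxycarbonyl)methyl member, and at the transition state of the propyl member, C3-C6 and C9-C1 are about equally far along. And where does the saddle point sit on the path? The transition state is early in both members. Look across the pair at the reacting carbons: the two members are about the same in the C3-C6 distance, the C9-C1 distance, the charge on C3, the charge on C9, the charge on C6 and the charge on C1, all at the transition state.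

Where does the step end? The reaction energy in electronic energy between the separate, relaxed molecules of the two sides at ωB97M-V/def2-TZVP//B3LYP-D3(BJ)/def2-SVP in the gas phase for the (methoxycarbonyl)methyl member, -75.2 kcal/mol, is lower than that for the propyl member, -72.0 kcal/mol.

One last question: what do you see at the level used for the geometries? The barrier in electronic energy above the separated molecules at B3LYP-D3(BJ)/def2-SVP in the gas phase for the propyl member, -0.8 kcal/mol, is higher than that for the (methoxycarbonyl)methyl member, -2.5 kcal/mol.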